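Let us start with what the drawing tells you. The two reactants are `[SH-:8]` and `CO[CH2:7][Br:1]`. The first is a sulfur atom, S8, that carries one hydrogen and a negative formal charge. The second has a methylene carbon, C7, in the middle of things. What sits on C7? On one side the bromine Br1, on the other an oxygen that bears a methyl group, and two hydrogens besides. The products are `CO[CH2:7][SH:8]` and `[Br-:1]`. Compare the two sides and you see what has to happen. S8-C7 forms. C7-Br1 breaks. The negative formal charge begins on sulfur and ends on bromine. The methoxy group is drawn the same on both sides.

That leaves you with three things to ask. Do the two bonds change side by side, or one after the other? Where on the path does the transition state lie? And how high is the barrier?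

Two conventions are needed for the walk along the path. For the energies, the level is B3LYP-D3(BJ)/ma-def2-SVP (with p functions on hydrogen) in a conductor-like polarizable continuum model of acetonitrile and the energies are given in electronic energy, unless something else is named; a barrier is counted from the complex of the two partners; the geometries were optimised in that medium too. For the bonds, by bond order is meant the Wiberg bond order in the IAO basis.

Now stand at the reactant end and look at C7 and its two partners. How long are the two contacts there, and what is the energy? In the calculation, 1% into the stretch of the path in which the bonds change, the electronic energy at B3LYP-D3(BJ)/ma-def2-SVP (with p functions on hydrogen) in a conductor-like polarizable continuum model of acetonitrile stands at 1.3 kcal/mol above the complex of the two partners; S8-C7 is 3.35 Å long (bond order 0.04), C7-Br1 is 2.15 Å long (0.76).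

Keep your eye on the same two distances and move on toward the middle of the stretch. What do sulfur and bromine look like from C7 there? The optimised path says that 51% into that stretch the energy stands at 1.7 kcal/mol; S8-C7 is 2.73 Å long (bond order 0.36), C7-Br1 is 2.74 Å long (0.22). Put these lengths and bond orders beside those of the point you saw a moment ago and read the change off for yourself.

Where is the top of the hill, then? On this path the transition state comes at 32% of the stretch of the path in which the bonds change. How high is it? The climb comes out as a barrier of 3.5 kcal/mol in electronic energy above the complex of the two partners at B3LYP-D3(BJ)/ma-def2-SVP (with p functions on hydrogen) in a conductor-like polarizable continuum model of acetonitrile. With the energy taken again on the same geometries, the second method yields a barrier of 5.8 kcal/mol in electronic energy above the complex of the two partners at ωB97M-V/def2-TZVP//B3LYP-D3(BJ)/ma-def2-SVP (with p functions on hydrogen) in a conductor-like polarizable continuum model of acetonitrile.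

One question is still open, the one on the sequence of the two bond changes. You can ask it sharply: at which place on the path has each bond made its change halfway? For the bond to bromine, C7-Br1 is half changed at 33% of the stretch of the path in which the bonds change. For the bond to sulfur, S8-C7 is half changed at 61% of that stretch. As for the sequence, along the path S8-C7 lags behind C7-Br1.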